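Look at the step on the board: `c1(-c2oc(Nc3[cH:4][cH:6]c4c(cnn4COC(CCC(=O)O)=O)c3)nc2)ccc(cc1)Cl.[CH3:3]>>n1cc2=C[C](Nc3ncc(o3)-c3ccc(cc3)Cl)[C@H:4]([CH:6]=c2n1COC(CCC(O)=O)=O)[CH3:3]`. One bond has to be made, C4-C3, and none is broken. C4-C6 becomes a single bond. As drawn, the step is an addition of a small carbon radical to a carbon of a six-membered aromatic ring.

What sits around the reacting atoms? C4 and C6 are neighbouring carbons of the six-membered ring, and each bears one hydrogen in the substrate. The other neighbour of C4 carries the bridging nitrogen that links to the chlorophenyl-substituted five-membered ring. The other neighbour of C6 is a fusion carbon bonded to a nitrogen of the pyrazole ring, and that nitrogen holds the ester arm. In the product, C4 bears its hydrogen and the methyl group, C6 is drawn double-bonded to the fusion carbon, and the unpaired electron is drawn on the carbon with the bridging nitrogen.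

How close do C3 and C4 come at the saddle point, and what does the ring bond look like there? The optimised structure shows C4-C3 of length 2.20 Å in the transition state, next to C4-C6 measuring 1.40 Å in the transition state. Now set the two sides beside it. The ring of the substrate shows C4-C6 of length 1.37 Å at the reactant end of the path. The other side has C4-C3 measuring 1.55 Å at the product end, alongside C4-C6 measuring 1.50 Å at the product end.

How high is the climb? For the energies, note that gas-phase electronic energy is meant, measured from the separate molecules. Behind the energies and structures stands OrbMol v2, a neural network potential. The substrate and the methyl radical face a barrier that comes to 6.9 kcal/mol. And what is the balance between the two sides? The step comes out with a -19.9 kcal/mol reaction energy between the separate, relaxed molecules of both sides. The path was traced from one starting conformer. The potential was built to copy ωB97M-V in def2-TZVPD. To agree with DFT on similar steps, the energy of the separated reactants was raised by four tenths of a kcal/mol.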